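`C[N+:9](C)([C@H:1](C(N)=O)[CH3:7])[O-:2]`

Which of the bonds H7-O2, H7-C7 and C1-N9 are made and which are broken in `C[N+:9](C)([C@H:1](C(N)=O)[CH3:7])[O-:2]>>NC(=O)[CH:1]=[CH2:7].C[N:9](C)[OH:2]`, and what barrier does this step have? The step drawn here, read from left to right, is a Cope elimination. H7-O2 is the one bond made, H7-C7 and C1-N9 are the two bonds broken, and C7-C1 rises to a double bond. The reactant `[CH3:7][C@@H:1](C(N)=O)[N+:9](C)(C)[O-:2]` is a neutral amine oxide that carries two formal charges: N9 is positive and bears four groups, namely two methyl groups, O2 and C1, while O2 is negative and is bonded to N9 alone. C1 is a stereocentre. It carries one hydrogen, the primary amide group, the methyl carbon C7 and N9. C7 carries three hydrogens, and H7 is one of them. The reacting atoms form a chain: O2 stands on N9, N9 on C1, C1 on C7, and C7 holds H7, which puts three bonds between O2 and C7. H7 changes partner, from C7 to O2, and C1 parts from N9 in the same step. The nitrogen-oxygen bond is kept, and the two methyl groups and the amide group stay as drawn on both sides of the arrow. New in `[CH2:7]=[CH:1]C(N)=O` is the double bond between C1 and C7, which leaves C7 a methylene end and C1 an alkene carbon bearing the amide group. New in `C[N:9](C)[OH:2]` is the hydroxyl group at O2, with the former H7 on it, and N9 is now a neutral amine nitrogen.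

Counted from the reactant at its lowest located minimum: electronic energies, gas phase, geometries from B3LYP-D3(BJ)/def2-SVP throughout. This step's barrier reads 22.4 kcal/mol at B3LYP-D3(BJ)/def2-SVP and 24.1 kcal/mol at B3LYP-D3(BJ)/def2-TZVP, a move by +1.7 kcal/mol. In its class, 58 steps computed alike, the same change comes to +2.9 kcal/mol in the median and to between +1.7 kcal/mol and +3.7 kcal/mol in eight of ten: this step lies at the lower edge of that span. In eight of ten or more of these steps the class's median, added to the barrier at B3LYP-D3(BJ)/def2-SVP, gave the barrier at B3LYP-D3(BJ)/def2-TZVP to within 1.2 kcal/mol: on a next step of the class computed alike allow for that much. Held against this step: the sum, 25.3 kcal/mol, lies 1.2 kcal/mol from the barrier at B3LYP-D3(BJ)/def2-TZVP, 24.1 kcal/mol: inside the allowance. B3LYP-D3(BJ)/def2-TZVP puts this step's barrier too low: on the same geometries ωB97M-V/def2-TZVP gives 31.5 kcal/mol.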